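How far apart do two calculations put the barrier of this aldehyde's rearrangement, and what do I allow for on the next step of its class?

Let us read which groups sit on the reacting atoms in the step as drawn: `O=[CH:6][CH2:1][CH:3]1C[CH2:7]1>>O=[CH:6][CH2:7]C[CH:3]=[CH2:1]`. Steps of two public data sets, computed anew, with the same pattern of forming, breaking and order-changing bonds between the same elements make up its class.

The reactant is cyclopropylacetaldehyde. C6 is the aldehyde carbon: it bears the oxygen through a double bond, and it bears one hydrogen. Next to it stands C1, a methylene carbon that links the aldehyde group to the ring. C3 is the ring carbon that bears this side chain, and it carries one hydrogen. The ring is a cyclopropane, with three carbons. C7 is a methylene carbon of that ring, joined to C3 and to the third, unlabelled ring carbon. The one oxygen of the molecule stands on C6, and neither side of the step shows a formal charge.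

Four bonds change among these atoms, all in the same step. C6-C1 breaks, so the aldehyde carbon parts from the methylene carbon that held it. C3-C7 breaks, so the ring opens. C6-C7 forms, a new bond from the aldehyde carbon to the methylene carbon that was in the ring. C1-C3 rises to a double bond. At the saddle point the reacting atoms form a ring of four atoms.

The product is an open-chain aldehyde with a terminal double bond: C7 now bears the aldehyde group, and C1 is the methylene end of the alkene, with C3 as its inner carbon.

On geometries from B3LYP-D3(BJ)/def2-SVP throughout: electronic energies in the gas phase, with barriers from the minimum at the reactant end of the path. From M06-2X/def2-TZVP to ωB97M-V/def2-TZVP this step's barrier goes from 70.0 kcal/mol to 69.8 kcal/mol: by -0.2 kcal/mol. Eight of ten of the 413 steps of its class computed alike show a move between -0.9 kcal/mol and +1.7 kcal/mol, with a median of +0.6 kcal/mol: this step lies inside that span. For a next step of this class computed alike: add the class's median to the barrier at M06-2X/def2-TZVP and allow for 1.5 kcal/mol: in eight of ten or more of these steps the sum lay that near the barrier at ωB97M-V/def2-TZVP. This step's own sum, 70.6 kcal/mol, misses its barrier at ωB97M-V/def2-TZVP by 0.8 kcal/mol: within the allowance; without the median added the miss is 0.2 kcal/mol; this step is itself among the 413 steps counted.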